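`CC(=O)N(C)[CH:5]=[CH2:3].C[C:10](=[O:7])[O:8][OH:9]>>CC(=O)N(C)[C@@H:5]1[CH2:3][O:9]1.C[C:10]([OH:7])=[O:8]`

`CC(=O)N(C)[CH:5]=[CH2:3].FC(F)(F)[C:10](=[O:7])[O:8][OH:9]>>CC(=O)N(C)[C@@H:5]1[CH2:3][O:9]1.FC(F)(F)[C:10]([OH:7])=[O:8]`

The pair shown is made of two reactions of a single class: from left to right as drawn, an epoxidation of an alkene by a peracid (the Prilezhaev reaction) each time.

The single change between the two structures is the group on C10: a methyl group in the methyl member, a trifluoromethyl group in the trifluoromethyl member. On the left-hand side of each reaction stand two molecules: an amide whose nitrogen bears the vinyl unit of C5 and C3, and a peracid in which C10 carries the carbonyl oxygen O7 and a peroxy chain running through O8 and O9 to H9. On the right-hand side stand an epoxide and a carboxylic acid. The epoxide is a three-membered ring of two carbons and one oxygen, attached to the amide nitrogen. C3-O9 and C5-O9 are new bonds that close this ring, and O9, an oxygen of the peracid on the left-hand side, is the ring oxygen on the right-hand side. H9-O7 is a new bond, and O7 is the hydroxyl oxygen of the acid. O9-H9 and O9-O8 are gone. C3-C5 drops to a single bond, C10-O7 drops to a single bond, and O8-C10 rises to a double bond. The changed group is bonded to C10 on both sides: in the peracid on the left-hand side, in the carboxylic acid on the right-hand side. It therefore sits on an atom whose bonds change, with O7 and O8 next to that atom and O9 one atom beyond O8. The epoxide, with C3, C5 and O9, holds no part of the changed group.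

A difference of 1.0 kcal/mol or less is too close to call; above that, the lower reaction energy is the more negative or less positive one; the same structures, those optimised in the gas phase, are used in both media; the reaction energies compared are electronic ones, from the single level B3LYP-D3(BJ)/def2-SVP; for both members the reaction energy is taken between the separate, relaxed molecules of the two sides, right-hand side less left-hand side.

The reaction energies in the gas phase are -42.9 kcal/mol (the methyl member) and -46.5 kcal/mol (the trifluoromethyl member): a difference of 3.6 kcal/mol, and the trifluoromethyl member lies lower.

The methyl member has a reaction energy of -45.6 kcal/mol in a conductor-like polarizable continuum model of acetonitrile, the trifluoromethyl member one of -50.5 kcal/mol: the trifluoromethyl member is lower in reaction energy by 4.9 kcal/mol.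

The difference, the trifluoromethyl member's reaction energy less the methyl member's, is itself a reaction energy: that of a formal exchange, the trifluoromethyl member's reaction run forwards and the methyl member's run backwards.

As the medium changes, the methyl member's reaction energy shifts by -2.7 kcal/mol, the trifluoromethyl member's by -4.0 kcal/mol; with its sign, the difference is -3.6 kcal/mol before and -4.9 kcal/mol after the change, 1.3 kcal/mol apart.

Within the class (570 counted pairs from 412 reactions), a reaction energy shifts by 2.7 kcal/mol in the median, a difference by 0.3 kcal/mol (sizes only); eight in ten differences change by 0.8 kcal/mol at most; for the 314 pairs that can be ranked in the gas phase, the ranking in the conductor-like model of acetonitrile is the same in 288, reversed in none and too close to call in 26; that count includes this pair.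

If a further pair from the class is to be judged, no correction is applied: the difference in the gas phase is taken over in the conductor-like model of acetonitrile, and eight times out of ten that misses by 0.8 kcal/mol or less; of the 314 ranked pairs the ranking survives in 288; for a single reaction energy the median shift is 2.7 kcal/mol, two times the difference's 0.3 kcal/mol or more; the 0.8 kcal/mol reflects how the differences scatter, not how accurate the continuum model is.

Carried over unchanged, this pair's difference would be off by 1.3 kcal/mol, outside the 0.8 kcal/mol allowed; the trifluoromethyl member stays the lower member, in the gas phase and in the conductor-like model of acetonitrile.

How often such an estimate holds was counted on some computed cases of the class; for further cases it may hold less often.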